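Look at the two partners as drawn, `C[C:3]1(C)C[CH:7]1[NH2:8]` and `[N:4]#[N:9]`, and ask what sits on the reacting atoms. C3 is a ring carbon of the three-membered ring and carries two methyl groups. C7 is the neighbouring ring carbon and carries the amino group, whose nitrogen is N8; H8 is one of the hydrogens on N8. The other partner is nothing but N4 and N9, joined by a triple bond. The product is `[H]/[N:8]=[CH:7]\C[C:3](C)(C)/[N:4]=[N:9]\[H]`.

Which bonds must change? C3-C7 breaks, and that opens the ring. C3-N4 forms, and this ties the second partner to the carbon with the two methyl groups. N8-H8 breaks and N9-H8 forms, so the hydrogen moves from the amine nitrogen to the outer nitrogen of the second partner. C7-N8 rises to a double bond, and N4-N9 drops to a double bond. Count the atoms involved, N9, H8, N8, C7, C3 and N4, and you have a ring of six at the transition state.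

What would you expect with no numbers at hand? The forecaster reasoned that the lone pair on N8 could push toward C7 while C3-C7 stretches. It reasoned that the two methyl groups would support a positive centre at C3 (probably a mistake, since the push from N8 would leave C3 electron-rich rather than positive), so on that premise the ring opening should be the cheap part and should run ahead of C3-N4. The forecaster thought that the triple-bonded partner would find something to attach to only once C3 is separated. It therefore expected two stages, with the ring opening first and the closing of C3-N4 and N9-H8 second. The forecaster argued that the product should be high in energy, so the transition state should be late. The barrier was expected to be very high, since the forecaster judged that the inert partner would give back little at the saddle for the cost of the carbon-carbon bond.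

Now walk the path. Two conventions before you start: bond orders are Wiberg bond orders in the IAO basis, and unless something else is named, an energy here is an electronic energy at B3LYP-D3(BJ)/def2-SVP in the gas phase, and a barrier is counted from the complex of the two partners.

Where do the four bonds stand near the reactant end? The calculation gives this answer for the molecule: at 3% of the stretch of the path in which the bonds change the electronic energy at B3LYP-D3(BJ)/def2-SVP in the gas phase is 17.8 kcal/mol above the complex of the two partners, with N9-H8 at 2.08 Å (bond order 0.03), C3-N4 at 2.50 Å (0.04), N8-H8 at 1.02 Å (0.89), C3-C7 at 1.74 Å (0.79).

Next, look for the top of the path. The calculation places there a barrier of 66.9 kcal/mol in electronic energy above the complex of the two partners at B3LYP-D3(BJ)/def2-SVP in the gas phase. On the same geometry the second method gives a barrier of 81.2 kcal/mol in electronic energy above the complex of the two partners at ωB97M-V/def2-TZVP//B3LYP-D3(BJ)/def2-SVP in the gas phase. On the height: the blind forecast of 70.0 kcal/mol for the barrier in electronic energy above the complex of the two partners at B3LYP-D3(BJ)/def2-SVP in the gas phase came out 3.1 kcal/mol too high.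

Where along the stretch is that top? According to the calculation, the transition state lies at 64% of the stretch of the path in which the bonds change. On its position: the blind forecast that the transition state would be late holds: judged by how far the bond changes have come, the transition state is late.

Do the bonds change one by one? For the ring bond the calculation finds that C3-C7 is half changed at 44% of the stretch of the path in which the bonds change, and for the new bond to nitrogen that C3-N4 is half changed at 58% of that stretch. On the sequence: the blind forecast that C3-C7 would change before C3-N4 along the path has the numbers leaning in its favour: they put C3-C7 ahead, though not by enough on every measure for a firm call. On the shape of the path: the forecast that the path would run in two stages does not hold: along the path the bonds change in one stage.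

Finally, look at the same four bonds at the product end, where the calculation finds that at 100% of the stretch of the path in which the bonds change the electronic energy at B3LYP-D3(BJ)/def2-SVP in the gas phase is 58.7 kcal/mol above the complex of the two partners, with N9-H8 at 1.04 Å (bond order 0.85), C3-N4 at 1.61 Å (0.88), N8-H8 at 1.95 Å (0.05), C3-C7 at 2.45 Å (0.03).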